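The question: how high is the barrier of the step `C1C[N:5]([C@H](C(O)=O)C1)C1OCC(C)(CO1)C.N(C([CH2:8][Cl:3])=O)C>>CNC(=O)[CH2:8][N@+:5]1(C2OCC(C)(C)CO2)CCC[C@H]1C(=O)O.[Cl-:3]`, and how long are N5-C8 and C8-Cl3 at its transition state?

The forecaster could see the structures and the two bonds that change, and it could see no calculated number. N5 is the ring nitrogen of the substrate, and C8 is the methylene carbon of the chloroacetamide that bears Cl3. Between the two sides of the step, N5-C8 forms and C8-Cl3 breaks. The drawing shows a substitution of halide by a tertiary amine.

The forecaster reasoned that making an ion pair from two neutral partners would be costly, since nothing would screen it. It reasoned that bringing two molecules together would add a free-energy cost to the electronic barrier. The forecaster thought the adjacent amide carbonyl would activate C8, and that the amide and acid hydrogens could lean towards the departing chloride. Such contacts should lower the barrier. The forecaster judged N5 a poor nucleophile because the two oxygens on the attached carbon would weaken its lone pair. It expected the forming N5-C8 bond to be slightly long compared with that of a simple amine. The forecaster reasoned that chloride would have to come close to being an ion before leaving. It expected C8-Cl3 to be strongly stretched from its normal length.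

Now the calculation. Energies and coordinates were computed with OrbMol v2, which is a neural network potential. The measure is gas-phase free energy (298 K, 1 atm, Grimme's treatment of low modes), from the isolated molecules, unless noted. For this step the computation finds a 38.0 kcal/mol barrier. The blind forecast of 36.0 kcal/mol for the barrier lies 2.0 kcal/mol under the calculated value. One initial conformer stands behind the barrier.

The next matter is the transition state itself. GFN2-xTB provided both the charges and the Wiberg bond orders. The saddle point has an N5-C8 bond order of 0.41 in the transition structure and a C8-Cl3 bond order of 0.45. The three reacting atoms stand with N5-C8-Cl3 at 170° at the saddle point. Between the two partners, the substrate has given up charge at the saddle point, and the chloroacetamide has taken up charge at the saddle point.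

For the forming bond the optimised structures place N5-C8 at 1.51 Å at the product end and N5-C8 at 1.96 Å at the transition state. The guess of 1.98 Å for N5-C8 is 0.02 Å longer than the calculated value.

The breaking bond shows C8-Cl3 of length 1.79 Å at the path's start and C8-Cl3 at 2.40 Å at the transition state. The forecast of 2.40 Å for C8-Cl3 is exactly the calculated value. The potential was trained to match ωB97M-V with def2-TZVPD.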